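Start with what flanks the reacting atoms in the reactant, `CO[C@H]1[C@H]([N+](=O)[O-])[C@@H:2]2[CH:5]=[CH:4][C@H:1]1[N:3]=[N:9]2`. C1 carries one hydrogen and is bonded to a ring carbon bearing a methoxy group. C2 carries one hydrogen and is bonded to a ring carbon bearing a nitro group. What stands on the other side of the arrow? You find two molecules: the cyclohexadiene `CO[C@H]1[C@H]([N+](=O)[O-])[CH:2]=[CH:5][CH:4]=[CH:1]1`, with the same methoxy and nitro groups, and dinitrogen, `[N:3]#[N:9]`.

As drawn, from left to right, this step is a retro-Diels-Alder loss of dinitrogen from the bicyclic adduct of an azine and an alkene.

Now take the reactant apart. It is bicyclic, and its carbon atoms form a six-membered ring. N3 and N9, joined by a double bond, span that ring as a bridge, with N3 on C1 and N9 on C2. Which bonds are gone on the product side? Two: C1-N3 and N9-C2 break, and the two nitrogen atoms leave the carbon ring as one molecule. Does any pair of atoms that was apart become bonded? You find no such pair; each remaining change lies in a bond already drawn. N3-N9 rises to a triple bond. C5-C4, the double bond of the reactant's ring, drops to a single bond. C1-C4 and C2-C5 each rise to a double bond.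

Each reaction energy is taken between the separate, relaxed molecules of the two sides; only the level of the energy changes: the geometries are those of B3LYP-D3(BJ)/def2-SVP; all energies are electronic energies in the gas phase.

This step's reaction energy is -41.5 kcal/mol at B3LYP/def2-SVP and -36.0 kcal/mol at B3LYP-D3(BJ)/def2-SVP: a shift of +5.5 kcal/mol.

Within the class, over 538 counted steps, the shift has its median at +5.4 kcal/mol; +4.8 kcal/mol to +5.9 kcal/mol holds eight of ten; this step is among those counted and lies inside that span.

With a further step of this class in hand, the class's rule gives its reaction energy at B3LYP-D3(BJ)/def2-SVP as the one at B3LYP/def2-SVP plus 5.4 kcal/mol; the margin is 0.6 kcal/mol, that span's farthest reach from its median; such a margin covers the move from one level to the other and says nothing of the error left at the second.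

This step by the rule: -41.5 kcal/mol plus 5.4 kcal/mol comes to -36.1 kcal/mol, against -36.0 kcal/mol at B3LYP-D3(BJ)/def2-SVP, 0.1 kcal/mol away, inside the margin.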